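What does this sulfine do to this alkene, bond by bond, and what barrier does the step have?

Let us begin with the drawing and with what sits on each reacting atom: `[CH2:1]=[S+:2][O-:5].C[C:8](C)=[CH:9]c1ncco1>>C[C:8]1(C)[O:5][S:2][CH2:1][C@@H:9]1c1ncco1`.

As drawn, from left to right, this step is a 1,3-dipolar cycloaddition of a sulfine (a thiocarbonyl oxide) to an alkene.

In the sulfine `[CH2:1]=[S+:2][O-:5]`, C1 is a methylene end with two hydrogens, S2 carries the formal positive charge and O5 carries the formal negative one. In the alkene `C[C:8](C)=[CH:9]c1ncco1`, C8 and C9 are the two ends of the double bond. C8 bears two methyl groups. C9 bears one hydrogen and an oxazole ring, joined through the ring carbon that lies between its nitrogen and its oxygen. Two bonds form: C1-C9 joins the methylene end to the alkene carbon with the oxazole ring, and O5-C8 joins the oxygen to the alkene carbon with the methyl groups. C1-S2 drops to a single bond, and C9-C8 drops to a single bond. The product `C[C:8]1(C)[O:5][S:2][CH2:1][C@@H:9]1c1ncco1` contains a saturated ring of five atoms, in the sequence C8, O5, S2, C1, C9. C9 is a stereocentre in the product, drawn with one configuration, and the product carries no formal charges.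

The structures are the gas-phase ones throughout, and a solvent model is laid on them in single-point calculations; the barriers told here are electronic energies, all at B3LYP-D3(BJ)/def2-SVP; as its zero a barrier has the separated molecules.

This step has a barrier of 8.6 kcal/mol in the gas phase and one of 9.9 kcal/mol in a conductor-like polarizable continuum model of toluene; the shift with the change of medium is +1.3 kcal/mol.

With 492 steps of this class counted, the median of the shifts is +1.3 kcal/mol, and +0.7 kcal/mol to +1.9 kcal/mol is the span of eight in ten; this step, itself counted, lies within that span.

When a further step of the class is taken up, the barrier in the conductor-like model of toluene is estimated as the one in the gas phase plus 1.3 kcal/mol, the margin being 0.6 kcal/mol (so far does the span reach from its median); that margin is on the change of medium alone.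

For the step at hand, 8.6 kcal/mol plus 1.3 kcal/mol gives 9.9 kcal/mol, the very value computed in the conductor-like model of toluene, to the tenth; with nothing added the gap would be 1.3 kcal/mol. A basis as small as def2-SVP describes oxidised sulfur poorly. This step's gas-phase barrier is better taken from ωB97M-V/def2-TZVP, which on the same geometries gives 18.5 kcal/mol.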